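Student: In `N[c:4]1[cH:5][c:9](N)[nH][cH:6]1>>N[C:4]1=[CH:5][C@@:9]2(N)N[C@@H:6]12`, which bonds have to be made and broken, and where does this step's barrier stand among the steps of its class?

Tutor: One bond has to be made, C9-C6, and none is broken, while C9-C5, C4-C5 and C4-C6 change their bond order. By its class are meant the steps of two public data sets, computed anew, that share its pattern of bonds formed, broken and changed in order between the same elements.

Start with the reactant, `N[c:4]1[cH:6][nH][c:9](N)[cH:5]1`. It is a pyrrole, a five-membered ring of four carbons and one nitrogen, running C4, C5, C9, the ring nitrogen, C6 and back to C4. The ring nitrogen carries a hydrogen and no label. One amino group sits on C4 and another on C9, and C5 and C6 each carry a hydrogen. C9 and C6 are the two carbons bonded to the ring nitrogen, so the new bond joins the two neighbours of that nitrogen directly. Written with alternating bonds, the ring has double bonds at C9-C5 and C4-C6 and a single bond at C4-C5. In the same step C9-C6 forms, C9-C5 drops to a single bond, C4-C6 drops to a single bond, and C4-C5 rises to a double bond.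

The product, `N[C:4]1=[CH:5][C@@:9]2(N)N[C@@H:6]12`, is a fused bicycle with two new rings sharing C9-C6: a four-membered carbon ring of C4, C5, C9 and C6, and a three-membered ring of C9, C6 and the nitrogen. C9 now bears its amino group, the nitrogen, C5 and C6, and C6 bears its hydrogen, the nitrogen, C4 and C9, while C4 keeps its amino group and C5 its hydrogen.

Geometries from B3LYP-D3(BJ)/def2-SVP; on them electronic energies in the gas phase, barriers from the minimum at the reactant end of the path. From M06-2X/def2-TZVP to ωB97M-V/def2-TZVP this step's barrier goes from 81.8 kcal/mol to 81.0 kcal/mol: by -0.8 kcal/mol. The 60 steps of its class computed alike show -1.2 kcal/mol in the median for that change, eight of ten between -1.9 kcal/mol and -0.7 kcal/mol: this step lies inside that span. For a next step of this class computed alike: add the class's median to the barrier at M06-2X/def2-TZVP and allow for 0.7 kcal/mol: in eight of ten or more of these steps the sum lay that near the barrier at ωB97M-V/def2-TZVP. This step's own sum, 80.6 kcal/mol, misses its barrier at ωB97M-V/def2-TZVP by 0.4 kcal/mol: within the allowance; with nothing added the two barriers lie 0.8 kcal/mol apart; this step is itself among the 60 steps counted.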